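In `C[N:7]=[N+:1]=[N-:5].O=[N+]([O-])c1cccc(C[C:6]#[CH:8])c1>>C[n:7]1[n:1][n:5][cH:8][c:6]1Cc1cccc([N+](=O)[O-])c1`, a methyl group sits on N7 at one end of the chain of three nitrogen atoms, and N5 at the other end carries no substituent. On the alkyne, C8 bears a hydrogen and C6 bears a methylene group, which links it to a benzene ring with a nitro group in the meta position. The step drawn here, read from left to right, is a 1,3-dipolar cycloaddition of an azide to an alkyne. N7-C6 and N5-C8 form in this step, closing a five-membered ring of N7, N1, N5, C8 and C6, with the methyl and methylene groups on neighbouring ring atoms.

The forecaster reasoned that the azide would have to bend and the alkyne would have to leave linearity, and that this distortion should largely set the barrier. The methylene arm on C6 would act as a simple alkyl substituent. The nitro group was expected to change little, since the methylene group should insulate it. The forecaster expected a slightly raised barrier because the two groups would end up as neighbours. The forecaster reasoned that exchanging a carbon-carbon pi bond and the azide's pi system for two new carbon-nitrogen bonds in a new ring should be strongly downhill.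

Turning to the energies, what follows is electronic energy at ωB97M-V/def2-TZVP on geometries from B3LYP-D3(BJ)/def2-SVP in the gas phase, with each barrier counted from the separated molecules, wherever nothing else is named. The transition state, with the reacting atoms in a ring of five atoms, stands at a barrier of 18.2 kcal/mol above the separated molecules, in electronic energy at ωB97M-V/def2-TZVP//B3LYP-D3(BJ)/def2-SVP in the gas phase. The blind forecast of 27.0 kcal/mol for the barrier in electronic energy above the separated molecules at ωB97M-V/def2-TZVP//B3LYP-D3(BJ)/def2-SVP in the gas phase turned out 8.8 kcal/mol too high.

Zero-point energy is the vibrational energy that a molecule retains even at absolute zero. With this term the calculation has a barrier of 19.0 kcal/mol above the separated molecules, in electronic energy with zero-point energy at ωB97M-V/def2-TZVP//B3LYP-D3(BJ)/def2-SVP in the gas phase. Next in the sequence comes a barrier of 18.6 kcal/mol above the separated molecules, in enthalpy at ωB97M-V/def2-TZVP//B3LYP-D3(BJ)/def2-SVP in the gas phase. The step to free energy brings a barrier of 31.4 kcal/mol above the separated molecules, in free energy (harmonic, 1 atm) at ωB97M-V/def2-TZVP//B3LYP-D3(BJ)/def2-SVP in the gas phase. The treatment of low modes then gives a barrier of 32.2 kcal/mol above the separated molecules, in free energy (low modes after Grimme, 1 atm) at ωB97M-V/def2-TZVP//B3LYP-D3(BJ)/def2-SVP in the gas phase. For the other standard state, the harmonic treatment gives a barrier of 29.5 kcal/mol above the separated molecules, in free energy (harmonic, 1 M) at ωB97M-V/def2-TZVP//B3LYP-D3(BJ)/def2-SVP in the gas phase. The same standard state with the treatment of low modes gives a barrier of 30.3 kcal/mol above the separated molecules, in free energy (low modes after Grimme, 1 M) at ωB97M-V/def2-TZVP//B3LYP-D3(BJ)/def2-SVP in the gas phase.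

The count can also start from the complex that the two partners form. From that zero the calculation has a barrier of 24.0 kcal/mol above the complex of the two partners, in electronic energy at ωB97M-V/def2-TZVP//B3LYP-D3(BJ)/def2-SVP in the gas phase. In free energy the same zero gives a barrier of 25.5 kcal/mol above the complex of the two partners, in free energy (low modes after Grimme, 1 M) at ωB97M-V/def2-TZVP//B3LYP-D3(BJ)/def2-SVP in the gas phase. Counted from the complex of the two partners the barrier in electronic energy at B3LYP-D3(BJ)/def2-SVP in the gas phase is 7.3 kcal/mol higher than counted from the separated molecules. Keep basis-set superposition in mind: with a double-zeta basis, partners that sit close use each other's basis functions, so the complex and the saddle point both come out a few kcal/mol too low relative to the separated molecules.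

The step has a reaction energy of -76.3 kcal/mol between the separate, relaxed molecules of the two sides, in electronic energy at ωB97M-V/def2-TZVP//B3LYP-D3(BJ)/def2-SVP in the gas phase. The blind forecast of -60.0 kcal/mol for the reaction energy in electronic energy between the separate, relaxed molecules of the two sides at ωB97M-V/def2-TZVP//B3LYP-D3(BJ)/def2-SVP in the gas phase turned out 16.3 kcal/mol too high. The path has a reaction energy of -70.5 kcal/mol between the minima at the two ends of the path, in electronic energy at ωB97M-V/def2-TZVP//B3LYP-D3(BJ)/def2-SVP in the gas phase. The calculation also has a reaction energy of -69.0 kcal/mol between the minima at the two ends of the path, in electronic energy at B3LYP-D3(BJ)/def2-SVP in the gas phase.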